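Start with what you can see in `C[C@@H:8]1[O:4][C:3](=O)[CH2:1][CH:5]=[C:7]1c1ccc(Cl)cc1`. C8 carries a methyl group, a hydrogen and the ring oxygen O4. Next to it, C7 carries a chlorophenyl group and a double bond to C5. C3 is the carbonyl carbon of the ester group, bonded to O4 and to the methylene carbon C1, and C1 is bonded in turn to C5. Count round the ring and you get six atoms.

What can this molecule lose? Carbon dioxide: the ester group already holds its atoms. Two bonds must break for that, C1-C3 and C8-O4. O4-C3 rises to a double bond in the departing carbon dioxide. The four carbons left behind become a diene: C1-C5 rises to a double bond, C7-C8 rises to a double bond, and C5-C7 drops to a single bond.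

So where is the fork? Both paths start from this one reactant and change the same bonds. They part in the alkene that comes out at C7-C8. The E-alkene path runs `C[C@@H:8]1[O:4][C:3](=O)[CH2:1][CH:5]=[C:7]1c1ccc(Cl)cc1>>C/[CH:8]=[C:7](/c1ccc(Cl)cc1)[CH:5]=[CH2:1].O=[C:3]=[O:4]`, and the Z-alkene path runs `C[C@@H:8]1[O:4][C:3](=O)[CH2:1][CH:5]=[C:7]1c1ccc(Cl)cc1>>C/[CH:8]=[C:7](\c1ccc(Cl)cc1)[CH:5]=[CH2:1].O=[C:3]=[O:4]`. In the E-alkene, `[CH2:1]=[CH:5]/[C:7](=[CH:8]\C)c1ccc(Cl)cc1`, the methyl on C8 and the aryl group on C7 stand on opposite sides of the C7-C8 double bond. In the Z-alkene, `C=C/C(=C/C)c1ccc(Cl)cc1`, they stand on the same side.

What would you predict from these drawings alone? The forecaster pictured the E-alkene path with the methyl on C8 swinging inward toward the hydrogens on C1. The forecaster judged that contact to be the controlling factor. On the Z-alkene path the methyl would swing outward and come to lie beside the aryl group on C7. That position should cost only a mild interaction, and the forecaster thought that the aryl ring could twist to relieve it. The forecaster expected that the Z-alkene path would have the lower barrier, and it also guessed the size of the gap.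

Energies come in now: the level is ωB97M-V/def2-TZVP//B3LYP-D3(BJ)/def2-SVP in the gas phase and the energies are given in electronic energy, unless something else is named; a barrier is counted from the reactant at its lowest located minimum. The blind forecast that the Z-alkene path would have the lower barrier holds: the barrier in electronic energy above the reactant at its lowest located minimum at ωB97M-V/def2-TZVP//B3LYP-D3(BJ)/def2-SVP in the gas phase on the E-alkene path, 50.6 kcal/mol, is higher than that on the Z-alkene path, 42.6 kcal/mol. On the size of the gap, the blind forecast of 2.5 kcal/mol for the gap by which the Z-alkene path would lie below the other, both barriers taken in electronic energy above the reactant at its lowest located minimum at ωB97M-V/def2-TZVP//B3LYP-D3(BJ)/def2-SVP in the gas phase, came out 5.5 kcal/mol too small.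

Now the two paths head to head. The barrier in electronic energy above the reactant at its lowest located minimum at ωB97M-V/def2-TZVP//B3LYP-D3(BJ)/def2-SVP in the gas phase of the E-alkene path lies 8.0 kcal/mol above that of the Z-alkene path. The Z-alkene path is favoured over the E-alkene path, of the paths computed.

What do the saddle points look like? You need a convention for reading them: bond orders are Wiberg bond orders in the IAO basis and charges are IAO charges, at B3LYP-D3(BJ)/def2-SVP. Where along the path do they stand? The transition state is central in both paths. Which of the two breaking bonds has moved on the further, C1-C3 or C8-O4? At the Z-alkene transition state, C1-C3 is less advanced than C8-O4, and C8-O4 is further along than C1-C3 at the E-alkene transition state. And the progress of those bonds and the charges, path against path? The two paths are about the same in the share of its change in bond order that C1-C3 has made, the share of its change in bond order that C8-O4 has made, the charge on C1, the charge on C8, the charge on O4 and the charge on C3, all at the transition state.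

Now look past the saddle points to the products. The reaction energy in electronic energy between the separate, relaxed molecules of the two sides at ωB97M-V/def2-TZVP//B3LYP-D3(BJ)/def2-SVP in the gas phase on the E-alkene path, 5.0 kcal/mol, is higher than that on the Z-alkene path, 3.7 kcal/mol. One more pair of barriers remains: the barrier in electronic energy above the reactant at its lowest located minimum at B3LYP-D3(BJ)/def2-SVP in the gas phase on the E-alkene path, 44.8 kcal/mol, is higher than that on the Z-alkene path, 37.2 kcal/mol.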